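What the forecaster could see was a pair of drawn structures, the list of bonds that change, and the level and medium of the calculation; what it could not see was any energy, any length, or any bond order. The reactant is the open chain `[H]/N=[CH:5]/C/[CH:8]=[CH:7]\[NH2:9]`, and the products are the ring compound `[H]/N=[C:5]1/C[CH:8]1/[CH:7]=[N:9]/[H]` and a hydrogen molecule, `[H][H]`. Read from the drawings alone, C5 carries H5 and an imine nitrogen, a methylene group links C5 to C8, and C8 is joined through C7 to N9, which carries H9. In the product C5 and C8 are bonded to each other, so a ring of three carbon atoms has closed. The drawn bookkeeping is short. C5-C8 forms and H9-H5 forms. C5-H5 breaks and N9-H9 breaks. C7-C8 drops to a single bond, and N9-C7 rises to a double bond. The imine on C5 stays in place and ends up outside the new ring. At the transition state the reacting atoms form a ring of six atoms.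

From this the forecaster reasoned that a direct loss of molecular hydrogen through such a cyclic array should be costly, since two bonds to hydrogen would have to be broken to a considerable degree before the new bond between the two hydrogen atoms could pay anything back. It reasoned that closing a three-membered ring would add to the cost. The forecaster thought that the lone pair on N9 would push electron density toward C8 and that the imine nitrogen would polarise C5, but it expected these effects to help only slightly. The forecaster judged the products to lie above the open chain in energy, and it inferred from this that the transition state would be late. A late transition state should, in the forecaster's view, show the two hydrogen atoms already close to each other and H9 drawn away from N9 beyond a normal bond length.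

The account of the calculation begins with geometry. The optimised saddle point carries a single imaginary frequency of 1160i cm-1. Within that mode the hydrogen atoms do the moving: of the stretching of the four forming and breaking bonds in the imaginary mode, N9-H9 makes up 39%, and of the stretching of the four forming and breaking bonds in the imaginary mode, C5-C8 makes up 2%. The two hydrogen atoms that leave are the natural place to look next. The saddle point has H9-H5 at 0.94 Å at the transition state, to be set beside H9-H5 at 0.76 Å at the product end of the path. On this distance, the blind forecast of 1.05 Å for H9-H5 at the transition state came out 0.11 Å too long, which counts as a hit. The bond from nitrogen to H9 starts with N9-H9 at 1.01 Å at the reactant end of the path, and the computed structure shows N9-H9 at 1.44 Å at the transition state. The forecast of 1.35 Å for N9-H9 came out 0.09 Å too short, which counts as a hit. For completeness, the other two bonds stand with C5-H5 at 1.56 Å and C5-C8 at 1.70 Å.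

Lengths say where the atoms are; how much bonding has been exchanged needs another measure. Throughout, charges are IAO charges and bond orders are Wiberg bond orders in the IAO basis, at B3LYP-D3(BJ)/def2-SVP. For the two forming bonds, the bond order of H9-H5 at the transition state, 0.50, is smaller than that of C5-C8, 0.65. For the two breaking bonds, the bond order of C5-H5 at the transition state, 0.34, and that of N9-H9, 0.35, are about the same. The chain between them has responded too, with a bond order of 1.26 for C7-C8 at the transition state and a bond order of 1.61 for N9-C7. Expressed as progress, on average the four forming and breaking bonds stand at 62% of their change in bond order, and the calculation assigns a synchronicity of 0.94 at the transition state. Regarding the shape of the path, the path has a single stage. As to where on that path the saddle point lies, the blind forecast that the transition state would be late holds: the transition state is late.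

The remaining question is how high the saddle point stands. A convention is needed here: barriers are counted from the minimum at the reactant end of the path; unless something else is named they are given in electronic energy, in the gas phase, at ωB97M-V/def2-TZVP//B3LYP-D3(BJ)/def2-SVP. Between the two ends, the calculation finds a 49.3 kcal/mol reaction energy in electronic energy between the minima at the two ends of the path at ωB97M-V/def2-TZVP//B3LYP-D3(BJ)/def2-SVP in the gas phase. The height depends on the functional used for the energy: with the saddle point and the minima on both sides kept as optimised at B3LYP-D3(BJ)/def2-SVP, the barrier in electronic energy above the minimum at the reactant end of the path in the gas phase comes to 79.5 kcal/mol at B3LYP-D3(BJ)/def2-SVP, 86.2 kcal/mol at M06-2X/def2-TZVP and 88.0 kcal/mol at ωB97M-V/def2-TZVP. Against the last of these values, the blind forecast of 75.0 kcal/mol for the barrier in electronic energy above the minimum at the reactant end of the path at ωB97M-V/def2-TZVP//B3LYP-D3(BJ)/def2-SVP in the gas phase came out 13.0 kcal/mol too low.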